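`CC[C:5]1=[CH:4][S:3][C:2](C)(C)[CH:1]=[CH:8]1>>CC/[C:5]([CH:4]=[S:3])=[CH:8]/[CH:1]=[C:2](C)C`

`CC(C)(C)[C:5]1=[CH:4][S:3][C:2](C)(C)[CH:1]=[CH:8]1>>CC(C)(C)/[C:5](=[CH:8]/[CH:1]=[C:2](C)C)[CH:4]=[S:3]`

The pair shown is made of two reactions of a single class: each time, from left to right as drawn, a six-electron ring opening of a 2H-thiopyran, in which the bond from sulfur to the saturated ring carbon breaks, to an open-chain thiocarbonyl compound with a cis middle double bond.

Both the ethyl member and the tert-butyl member have on the left-hand side a six-membered ring of one sulfur atom and five carbon atoms, with two methyl groups on one ring carbon. In each, S3 is bonded to C4 and to C2, the carbon that bears the two methyl groups, and the ring double bonds are C4-C5 and C1-C8. On the right-hand side of each stands an open chain: S3 is a terminal atom bonded to C4 alone, and C2, with its two methyl groups, closes the other end.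

The same bonds change in both reactions. S3-C2 breaks. S3-C4, C2-C1 and C8-C5 each rise to a double bond. C1-C8 and C5-C4 each drop to a single bond.

The two members differ in one group, the one on C5: ethyl in the ethyl member, tert-butyl in the tert-butyl member. On both sides this group sits on C5, an atom whose own bonds to C4 and C8 change. C5 is bonded to neither S3 nor C2, the two atoms of the bond that breaks: on each side C4 lies between C5 and S3, and C8 and C1 lie between C5 and C2.

Structures are not part of the comparison: reactants and products are those optimised at B3LYP-D3(BJ)/def2-SVP for both levels; which member has the lower, that is the more negative, reaction energy is said only for differences above 1.0 kcal/mol; either member's reaction energy is a difference between the reactant and the product, each at its lowest located minimum: right-hand side less left-hand side; the reaction energies compared are electronic ones, for the gas phase.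

At B3LYP-D3(BJ)/def2-SVP the ethyl member shows a reaction energy of 10.5 kcal/mol, the tert-butyl member one of 15.5 kcal/mol: the ethyl member is lower in reaction energy by 5.0 kcal/mol.

The reaction energies at B3LYP-D3(BJ)/def2-TZVP are 10.3 kcal/mol (the ethyl member) and 15.3 kcal/mol (the tert-butyl member); the two differ by 5.0 kcal/mol, with the ethyl member the lower.

Subtracting the ethyl member's reaction energy from the tert-butyl member's gives the energy of a formal exchange: the tert-butyl member's reaction forwards, the ethyl member's backwards.

The step from B3LYP-D3(BJ)/def2-SVP to B3LYP-D3(BJ)/def2-TZVP changes the reaction energy of the ethyl member by -0.2 kcal/mol and that of the tert-butyl member by -0.2 kcal/mol: the difference stays at +5.0 kcal/mol, the same to the tenth.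

In this class, where 263 pairs of 242 reactions are counted, this change of level shifts a reaction energy by 0.6 kcal/mol and the difference within a pair by 0.4 kcal/mol, median sizes; in eight pairs out of ten the difference changes by at most 0.7 kcal/mol; for the 222 pairs that can be ranked at B3LYP-D3(BJ)/def2-SVP, the ranking at B3LYP-D3(BJ)/def2-TZVP is the same in 216, reversed in none and too close to call in 6; this pair is one of the pairs counted for the class.

For one more pair from the class, no correction is applied: the difference at B3LYP-D3(BJ)/def2-SVP is taken over at B3LYP-D3(BJ)/def2-TZVP, and eight times out of ten that misses by 0.7 kcal/mol or less; the ranking is kept in 216 of 222 ranked pairs; one reaction energy alone shifts by 0.6 kcal/mol in the median, more than the 0.4 kcal/mol of a difference but short of double; whether either level is right in itself, these counts do not say.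

The rule holds exactly here: the difference is the same to the tenth at both settings; at B3LYP-D3(BJ)/def2-SVP as at B3LYP-D3(BJ)/def2-TZVP, the lower reaction energy belongs to the ethyl member.

How often such an estimate holds was counted on some computed cases of the class; for further cases it may hold less often.

With the geometries unchanged, a better level, ωB97M-V/def2-TZVP, gives reaction energies of +17.5 kcal/mol for the ethyl member and +22.8 kcal/mol for the tert-butyl member.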